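The forecaster had before it only the drawn structures, the bonds that change, the level and the medium. It saw no energy, no length and no bond order from the calculation.

What do the structures say? The open chain `N[C:4](=[O:7])/[CH:8]=[CH:2]/O` carries an amino group on C4 and a hydroxy group on C2. The product `N[C:4]1=[CH:8][CH:2](O)[O:7]1` is a ring of four atoms as drawn. C2-O7 forms. C2-C8 drops to a single bond, C4-C8 rises to a double bond, and C4-O7 drops to a single bond. No hydrogen moves.

How high would the barrier be? The forecaster reasoned that the amino and hydroxy groups stabilise the open, conjugated chain. It reasoned that the small ring would give up this conjugation, so the product should lie well above the reactant. The forecaster thought that the end carbon would have to twist to bring the oxygen within reach. It thought that overlap in a four-centre arrangement would be poor. From all this the forecaster expected a high barrier.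

Where would the saddle point lie? The forecaster argued that a step with so unfavourable an energy balance should have a transition state that looks like the product. It expected the ring to be largely made there, with a forming bond that would be only somewhat stretched against its final length.

Now to the computed geometry. The reacting atoms form a ring of four atoms at the transition state, and the path has a single stage. The optimised saddle point has a single imaginary frequency of 382i cm-1. The new bond is found with a C2-O7 distance of 1.92 Å at the transition state, and the forecast of 1.95 Å for C2-O7 was 0.03 Å too long, which counts as a hit. For reference, the closed ring shows a C2-O7 distance of 1.53 Å at the product end of the path.

How far have the bonds come? A word on terms: by bond order is meant the Wiberg bond order in the IAO basis, by charge the IAO charge, at B3LYP-D3(BJ)/def2-SVP. The calculation finds a C2-O7 bond order of 0.46 at the transition state and a C2-C8 bond order of 1.15. Beside them stand a C4-C8 bond order of 1.39 and a C4-O7 bond order of 1.27. Counted as progress, C2-O7 has made 55% of its change in bond order. On the place of the saddle point along the path, the blind forecast that the transition state would be late does not hold: the saddle point is central.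

What of the energies? The convention comes in here: barriers are counted from the minimum at the reactant end of the path; unless something else is named they are given in electronic energy, in the gas phase, at M06-2X/def2-TZVP//B3LYP-D3(BJ)/def2-SVP. The two ends of the path are separated by a reaction energy in electronic energy between the minima at the two ends of the path at M06-2X/def2-TZVP//B3LYP-D3(BJ)/def2-SVP in the gas phase that comes to 33.5 kcal/mol. The climb to the saddle point comes out as a barrier of 45.4 kcal/mol in electronic energy above the minimum at the reactant end of the path at M06-2X/def2-TZVP//B3LYP-D3(BJ)/def2-SVP in the gas phase. The blind forecast of 40.0 kcal/mol for the barrier in electronic energy above the minimum at the reactant end of the path at M06-2X/def2-TZVP//B3LYP-D3(BJ)/def2-SVP in the gas phase was 5.4 kcal/mol too low.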